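Two reactions to start with: the phenyl member, `c1ccc([N+:8](=[CH2:2])[O-:5])cc1.c1coc([C:9]#[CH:3])n1>>c1ccc([N:8]2[CH2:2][C:9](c3ncco3)=[CH:3][O:5]2)cc1`, and the cyclopropyl member, `C1CC1[N+:8](=[CH2:2])[O-:5].c1coc([C:9]#[CH:3])n1>>c1coc([C:9]2=[CH:3][O:5][N:8](C3CC3)[CH2:2]2)n1`. Read them atom by atom. The nitrone carries a positive charge on N8 and a negative charge on O5, and N8 is double-bonded to the methylene carbon C2. The alkyne partner, `[CH:3]#[C:9]c1ncco1`, has an oxazole ring on C9 and a hydrogen on C3. Two bonds form, C2-C9 and O5-C3, and a ring of five atoms closes: N8, C2, C9, C3 and O5. C2-N8 drops to a single bond, and the triple bond C9-C3 ends up as a double bond in the product as drawn. Both formal charges are gone in the product.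

The other two nitrones are `[CH2:2]=[N+:8]([O-:5])CC(=O)OC`, the (methoxycarbonyl)methyl member, and `[CH2:2]=[N+:8]([O-:5])C(C)(C)C`, the tert-butyl member. They meet the same alkyne, and the same two bonds form. Only the group on N8 changes, and it stays outside the new ring. In the phenyl and cyclopropyl members, N8 is bonded to a ring carbon, of a benzene ring in one and a three-membered ring in the other. The remaining two groups are open chains: in the (methoxycarbonyl)methyl member a methylene stands between N8 and the ester group, and in the tert-butyl member N8 is bonded to a carbon bearing three methyl groups. All four members share a transition state with a ring of five reacting atoms.

Three questions are open. How high is the climb for each member? Which other quantity changes along with it? How far have the new bonds come at the saddle point?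

Now the energies. The level is ωB97M-V/def2-TZVP//B3LYP-D3(BJ)/def2-SVP in the gas phase, the energies are given in electronic energy and a barrier is counted from the separated molecules, unless something else is named. For these four nitrones with the one alkyne, in rising order of the barrier in electronic energy above the separated molecules at ωB97M-V/def2-TZVP//B3LYP-D3(BJ)/def2-SVP in the gas phase: the phenyl member, 5.2 kcal/mol; the (methoxycarbonyl)methyl member, 7.3 kcal/mol, and the tert-butyl member, 7.4 kcal/mol, about the same; the cyclopropyl member, 10.4 kcal/mol. The four values span a range of 5.2 kcal/mol between the lowest and the highest value of the barrier in electronic energy above the separated molecules at ωB97M-V/def2-TZVP//B3LYP-D3(BJ)/def2-SVP in the gas phase in the series.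

The reaction energy of each ring closure comes next: in rising order of the reaction energy in electronic energy between the separate, relaxed molecules of the two sides at ωB97M-V/def2-TZVP//B3LYP-D3(BJ)/def2-SVP in the gas phase: the phenyl member, -59.5 kcal/mol, and the (methoxycarbonyl)methyl member, -59.3 kcal/mol, about the same; the cyclopropyl member, -57.5 kcal/mol; the tert-butyl member, -56.4 kcal/mol. Does the reaction energy go along with the barrier here?

Among the four members, in three of the four pairs that differ in both, the lower barrier in electronic energy above the separated molecules at ωB97M-V/def2-TZVP//B3LYP-D3(BJ)/def2-SVP in the gas phase goes with the lower reaction energy between the separate, relaxed molecules of the two sides, in the other one with the higher; in one further pair the barrier differs though the reaction energy does not.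

Now the geometry of the saddle point. In rising order of the length of C2-C9 at the transition state: the tert-butyl member, 2.20 Å; the cyclopropyl member, 2.24 Å, and the phenyl member, 2.25 Å, about the same; the (methoxycarbonyl)methyl member, 2.29 Å. Does that distance go along with the barrier?

Among the four members, in two of the four pairs that differ in both, the lower barrier in electronic energy above the separated molecules at ωB97M-V/def2-TZVP//B3LYP-D3(BJ)/def2-SVP in the gas phase goes with the shorter C2-C9 distance at the transition state, in the other two with the longer: the two do not go one way together; in one further pair the barrier differs though that distance does not.

The other new bond is O5-C3. In rising order of the length of O5-C3 at the transition state: the (methoxycarbonyl)methyl member, 2.06 Å, and the cyclopropyl member, 2.06 Å, and the tert-butyl member, 2.06 Å, about the same; the phenyl member, 2.13 Å.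

Lengths leave open how much bonding has built up, and for that question by bond order is meant the Wiberg bond order in the IAO basis, at B3LYP-D3(BJ)/def2-SVP. The transition state is early in all four members. For the pair with a ring on N8, the two forming bonds have made 28% of their change in bond order on average at the transition state of the phenyl member, and the two forming bonds have made 29% of their change in bond order on average at the transition state of the cyclopropyl member. For the two open chains, the two forming bonds have made 29% of their change in bond order on average at the transition state of the (methoxycarbonyl)methyl member, and the two forming bonds have made 31% of their change in bond order on average at the transition state of the tert-butyl member.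

How evenly do the two bonds share the change? The optimised structures of the ring-bearing pair carry a synchronicity of 0.97 at the transition state of the phenyl member and a synchronicity of 0.99 at the transition state of the cyclopropyl member. Those of the open-chain pair carry a synchronicity of 0.98 at the transition state of the (methoxycarbonyl)methyl member and a synchronicity of 0.98 at the transition state of the tert-butyl member.

Which new bond has come further in the two reactions drawn at the start? C2-C9 and O5-C3 are about equally far along at the transition state of the phenyl member, and at the transition state of the cyclopropyl member, C2-C9 and O5-C3 are about equally far along.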